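`N#C[C@H:2]1[C:7](=O)[CH:4]=[C:9]1C(F)F`

What happens when this four-membered ring ketone opens, and how high is its barrier?

Start with the groups on the ring, and take the carbons in turn. C2 carries the cyano group and one hydrogen, and it is a stereocentre. Its neighbour C7 is the ketone carbon, with the oxygen double-bonded to it. C4 carries one hydrogen; it is joined to C7 on one side and to C9 by the ring's double bond on the other. C9 carries the difluoromethyl group and closes the ring through its bond to C2. The oxygen, the nitrogen and the two fluorines all lie outside the ring. The cyano group therefore sits on one end of C7-C2, and the ketone oxygen sits on the other end.

The reaction as drawn is `N#C[C@H:2]1[C:7](=O)[CH:4]=[C:9]1C(F)F>>N#C/[CH:2]=[C:9](/C(F)F)[CH:4]=[C:7]=O`. Now read the two sides against each other, atom by atom. On the right there is no ring: an open chain runs from the cyano group through C2, C9 and C4 to C7, and the oxygen stays on C7. The ring bond C7-C2 breaks. C7-C4 rises to a double bond, so C7 ends as the middle carbon of a ketene, with a double bond on each side. C9-C2 rises to a double bond, and C4-C9 drops to a single bond. The cyano group stays on C2 and the difluoromethyl group stays on C9, at the two ends of that double bond. Nothing enters or leaves, so reactant and product are isomers, and all the bonds that change lie among the ring carbons.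

Energies are electronic, at B3LYP-D3(BJ)/def2-SVP; the barrier is counted from the minimum at the reactant end of the path; each number in a solvent rests on single points at the gas-phase geometries and is set against the gas phase; 0.5 kcal/mol or less counts as about the same. The calculation gives this ring opening a barrier of 21.2 kcal/mol in the gas phase. In the conductor-like model acetonitrile lowers the barrier by 0.1 kcal/mol and toluene leaves it unchanged to the tenth of a kcal/mol: both count as about the same as in the gas phase. In SMD acetonitrile raises the barrier by 0.5 kcal/mol and toluene raises it by 0.5 kcal/mol: both count as about the same as in the gas phase. Between the conductor-like model and SMD the barrier differs most for acetonitrile: by 0.6 kcal/mol, SMD's being the higher. The charges are IAO charges. The labelled atoms are C2, C7, C4 and C9, the carbons of the ring as drawn; at them C7-C2 breaks, C7-C4 rises to a double bond, C9-C2 rises to a double bond, and C4-C9 drops to a single bond. The labelled atoms bear 0.23 e more charge, whatever its sign, at the transition state than at the reactant end of the path. Take 100 steps computed alike whose labelled atoms bear over 0.10 e more charge, signs aside, at the transition state: acetonitrile in the conductor-like model lowers the barrier in 64 of them, leaves it about the same in 20 and raises it in 16; this step is among the 20 with about the same barrier; in SMD acetonitrile leaves this step's barrier about the same.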